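`CC(=O)c1ccc([C@:9]2(C)[CH2:4][CH:2]=[N:1]2)cc1>>CC(=O)c1ccc(/[C:9](C)=[N:1]\[CH:2]=[CH2:4])cc1`

`Cc1ccc([C@@:9]2(C)[CH2:4][CH:2]=[N:1]2)cc1>>Cc1ccc(/[C:9](C)=[N:1]\[CH:2]=[CH2:4])cc1`

The two reactions shown share their class: either one, taken from left to right as drawn, is a four-electron ring opening of a 1-azetine.

The 4-acetylphenyl member and the 4-methylphenyl member share the same reacting core. On the left-hand side of each stands a four-membered ring of three carbons and one nitrogen. Its atoms run from C9 through C4 and C2 to N1 and back to C9, and the double bond of that ring lies between C2 and N1. On the right-hand side of each, the four-membered ring is gone and an open chain stands in its place, running from the terminal methylene carbon C4 through C2 and N1 to C9. C4-C9 breaks. C4-C2 rises to a double bond, N1-C9 rises to a double bond, and C2-N1 drops to a single bond. One group is changed: the 4-acetylphenyl member bears a 4-acetylphenyl group on C9, and the 4-methylphenyl member bears a 4-methylphenyl group there. On both sides of each reaction this group stands directly on C9, an atom whose bonds change. The acetyl or methyl that differs within it sits further off, at the para position of the benzene ring, opposite the carbon bonded to C9.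

Lower means further towards the negative; at 1.0 kcal/mol or less apart, two reaction energies are too close to call; the level B3LYP-D3(BJ)/def2-SVP and the gas phase are common to the four reaction energies; reactants and products keep the structures optimised at B3LYP-D3(BJ)/def2-SVP, where their harmonic frequencies are computed as well; a reaction energy is, for both members, the difference between the reactant and the product, each at its lowest located minimum, left-hand side subtracted from right-hand side; in the free energies the temperature is 298.15 K and each molecule is an ideal gas at 1 atm.

For the reaction energy in electronic energy the calculation returns -9.1 kcal/mol for the 4-acetylphenyl member and -10.2 kcal/mol for the 4-methylphenyl member; the difference comes to 1.1 kcal/mol, and the lower value belongs to the 4-methylphenyl member.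

In free energy the reaction energy of the 4-acetylphenyl member is -11.2 kcal/mol and that of the 4-methylphenyl member -11.7 kcal/mol; neither is named as the lower, since 0.5 kcal/mol is too close to call.

The 4-methylphenyl member's reaction energy less the 4-acetylphenyl member's equals the energy of an exchange on paper, in which the 4-methylphenyl member's reaction runs forwards and the 4-acetylphenyl member's backwards.

On going from electronic energy to free energy the reaction energy of the 4-acetylphenyl member shifts by -2.1 kcal/mol, the one of the 4-methylphenyl member by -1.5 kcal/mol; that takes the difference from -1.1 kcal/mol to -0.5 kcal/mol: a change of 0.6 kcal/mol.

In this class, where 313 pairs of 264 reactions are counted, 0.4 kcal/mol is the median size of a difference's change, 1.5 kcal/mol that of a reaction energy's shift; in eight pairs out of ten the change is 1.0 kcal/mol or less; ranking is possible in electronic energy for 232 pairs: in free energy the ranking comes out the same in 198, opposite in none, too close to call in 34; that count includes this pair.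

Looking ahead to the next pair of this class, the difference in electronic energy serves as the estimate in free energy, to within 1.0 kcal/mol eight times out of ten; in 198 of the 232 ranked pairs the lower member stays the same; for a single reaction energy the median shift is 1.5 kcal/mol, two times the difference's 0.4 kcal/mol or more; agreement between the two settings is counted; the accuracy of the harmonic treatment is a separate matter.

This pair's own difference changes by 0.6 kcal/mol between the two settings, within the rule's 1.0 kcal/mol; the 4-methylphenyl member lies lower in electronic energy, while in free energy no lower member can be named.

How often such an estimate holds was counted on some computed cases of the class; for further cases it may hold less often.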